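Picture what the forecaster had in front of it: the structures, the bonds that change, the level, the medium and the questions to answer. It had no number of the calculation. You start from the same place. Here is the step as drawn: `CO/[CH:7]=[CH:4]/[CH:8]=[O:9].CC(C)O[CH:5]=[CH2:1]>>CO[C@H:7]1[CH:4]=[CH:8][O:9][C@@H:5](OC(C)C)[CH2:1]1`. The step drawn here, read from left to right, is a hetero-Diels-Alder reaction of a heterodiene with an alkene. Partner A is `CO/[CH:7]=[CH:4]/[CH:8]=[O:9]`, which bears C4, C7, C8 and O9, and partner B is `[CH2:1]=[CH:5]OC(C)C`, which bears C1 and C5.

What can you read off the drawing? Partner A carries a methoxy group on C7 and ends in the carbonyl oxygen O9. Partner B carries an isopropoxy group on C5, and C1 is its methylene end. Two bonds form, C7-C1 and O9-C5, and the product has a six-membered ring of C7, C4, C8, O9, C5 and C1. C4-C8 rises to a double bond, while C7-C4, C8-O9 and C1-C5 each drop to a single bond.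

What did the forecaster make of this? The forecaster reasoned that the isopropoxy oxygen would push density through C5 onto C1. It expected that C1 would pair with the electrophilic end C7, and that C5 would pair with the nucleophilic oxygen O9. The forecaster judged that C7-C1 should be formed much further than O9-C5 at the transition state. It expected C7-C1 to be stretched and O9-C5 to be stretched further. For the barrier above the complex, the forecaster thought the methoxy group on C7 would weaken the electrophilic character of partner A and push the value upward. The forecaster argued that two new bonds would make the step strongly exothermic. It concluded that the transition state would be early overall.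

Now to the calculation. What does the saddle point look like? It has a single imaginary frequency of 502i cm-1, and the path runs in one stage. How long are the two forming bonds there? The optimised structure has C7-C1 at 1.92 Å at the transition state. The forecast of 2.10 Å for C7-C1 was 0.18 Å too long. The other forming bond comes in with O9-C5 at 2.28 Å. The forecast of 2.60 Å for O9-C5 was 0.32 Å too long. In the finished ring you find C7-C1 at 1.54 Å at the product end of the path and O9-C5 at 1.45 Å.

Charges are IAO charges and bond orders are Wiberg bond orders in the IAO basis, at B3LYP-D3(BJ)/def2-SVP. With that settled, how far have the bonds come? The transition state shows a C7-C1 bond order of 0.55 at the transition state and an O9-C5 bond order of 0.21. The old skeleton is moving as well, with a C8-O9 bond order of 1.47 and a C4-C8 bond order of 1.44. C7-C1 has made 55% of its change in bond order, and O9-C5 has made 23% of its change in bond order. The two forming bonds have made 39% of their change in bond order on average, and the same structure has a synchronicity of 0.59 at the transition state. Turn to the vibration across the saddle: of the stretching of the two forming bonds in the imaginary mode, C7-C1 makes up 81%. As for the position of the transition state, the blind forecast that the transition state would be early holds: the transition state is early.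

Charge passes between the two molecules as well: partner A has taken up 0.28 e of charge at the transition state, and partner B has given up 0.28 e of charge at the transition state.

That leaves the energies. The setting, unless another is named: electronic energy, ωB97M-V/def2-TZVP//B3LYP-D3(BJ)/def2-SVP, the gas phase, with a barrier measured from the complex of the two partners. Over the whole step you get a reaction energy of -21.3 kcal/mol between the minima at the two ends of the path, in electronic energy at ωB97M-V/def2-TZVP//B3LYP-D3(BJ)/def2-SVP in the gas phase. How high is the barrier, then? Keeping the structures of the saddle point and of the minima on both sides as B3LYP-D3(BJ)/def2-SVP gave them, the barrier in electronic energy above the complex of the two partners in the gas phase is 20.2 kcal/mol at B3LYP-D3(BJ)/def2-SVP, 23.0 kcal/mol at M06-2X/def2-TZVP, 17.2 kcal/mol at PBE0-D3(BJ)/def2-SVP, 24.3 kcal/mol at ωB97X-D/def2-TZVP and 23.3 kcal/mol at ωB97M-V/def2-TZVP. The blind forecast of 19.0 kcal/mol for the barrier in electronic energy above the complex of the two partners at ωB97M-V/def2-TZVP//B3LYP-D3(BJ)/def2-SVP in the gas phase was 4.3 kcal/mol too low.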